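The forecaster reasoned that the acetyl group would slide across the former double bond in one motion while a small ring closes beside it. The drawn structures set the frame. In the reactant `C[C:5](=O)[CH2:1]N/[CH:3]=[CH:2]\O` the methylene carbon C1 carries the acetyl carbon C5 and is tied through nitrogen to C3, and C3 is doubly bonded to the hydroxyl-bearing C2. In the product `C[C:5](=O)[CH:2](O)[CH:3]1N[CH2:1]1` C1, C3 and the nitrogen make up a three-membered ring, and C5 stands on C2. Three bonds are therefore at stake: C1-C5 breaks, C5-C2 forms, and C1-C3 forms; along with them C2-C3 drops to a single bond.

The forecaster pictured the migrating carbonyl carbon as weakly bonded to both C1 and C2 at the saddle point. It reasoned that the nitrogen and the hydroxyl group would feed electron density into the double bond and so help C5 to attach at C2. The forecaster judged that no orbital continuity would be available for a thermal shift of this kind, and it thought that the closing small ring would add to the cost. A gas-phase route of this type should therefore lie above ordinary pericyclic or addition steps, and the barrier was guessed on these grounds. The forecaster argued that bonds forming and breaking in one bridged arrangement should place the saddle point midway, so it expected a central transition state. C1-C3 was expected to be shortening yet still distant from a single bond. C5-C2 was expected to be somewhat the longer of the two new contacts, since the forecaster thought that this bond would develop as C1-C5 weakens.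

Geometry comes before energy. The reacting atoms C1, C3, C2 and C5 form a ring of four atoms at the transition state, and the path has a single stage. The optimised saddle point has C1-C3 measuring 1.87 Å at the transition state. For this ring-closing contact, the forecast of 2.05 Å for C1-C3 was 0.18 Å too long. The bond that carries the acetyl group to its new carbon appears with C5-C2 measuring 1.86 Å. The forecast of 2.15 Å for C5-C2 was 0.29 Å too long. The departing bond shows C1-C5 measuring 2.06 Å, set against C1-C5 measuring 1.54 Å at the reactant end of the path.

How far each bond has come is a matter of bond orders, for which the charges are IAO charges and the bond orders are of Wiberg's kind, in the IAO basis, at B3LYP-D3(BJ)/def2-SVP. By that count C1-C3 stands at 32% of its change in bond order at the transition state, and C5-C2 stands at 55% of its change in bond order. For the breaking bond, C1-C5 stands at 53% of its change in bond order. Over the set, on average the three forming and breaking bonds stand at 47% of their change in bond order. On the character of the saddle point, the blind forecast that the transition state would be central holds: this is a central transition state.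

The height of the climb remains. As a convention, barriers are counted from the minimum at the reactant end of the path; unless something else is named they are given in electronic energy, in the gas phase, at ωB97M-V/def2-TZVP//B3LYP-D3(BJ)/def2-SVP. The product side is reached with a 7.7 kcal/mol reaction energy in electronic energy between the minima at the two ends of the path at ωB97M-V/def2-TZVP//B3LYP-D3(BJ)/def2-SVP in the gas phase. A second functional on the same structures yields an 81.1 kcal/mol barrier in electronic energy above the minimum at the reactant end of the path at M06-2X/def2-TZVP//B3LYP-D3(BJ)/def2-SVP in the gas phase. The calculation finds an 82.4 kcal/mol barrier in electronic energy above the minimum at the reactant end of the path at ωB97M-V/def2-TZVP//B3LYP-D3(BJ)/def2-SVP in the gas phase. Against that number, the blind forecast of 55.0 kcal/mol for the barrier in electronic energy above the minimum at the reactant end of the path at ωB97M-V/def2-TZVP//B3LYP-D3(BJ)/def2-SVP in the gas phase was 27.4 kcal/mol too low.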